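On seeing `O=C(c1ccc(cc1)O)[CH:7]/[C:6](=[CH:3]\c1ccc(O)cc1)C(=O)O.O=S([CH:4]=[CH2:5])(=O)c1ccccc1>>[CH:3](=[C:6](\C(O)=O)[C@@H:7](C(c1ccc(cc1)O)=O)[CH2:5][CH:4]S(=O)(c1ccccc1)=O)/c1ccc(cc1)O`, the forecaster thought that the radical at C7 was strongly stabilised. It reasoned that C7 stood next to the aryl ketone carbonyl and was allylic through the C6-C3 double bond, and that the spin should spread onto C3 and into the hydroxyphenyl ring. The forecaster assumed that the carboxylic acid on C6 would add some further electronic influence. The forecaster argued that forming the new bond should sacrifice all of this delocalisation, and that the radical at C4 should gain only modest stabilisation from the sulfonyl group. It judged that group a weak radical stabiliser. It expected polar assistance at the saddle point to be weak because it judged the radical fairly electrophilic and the alkene electron poor. The forecaster also pictured the two partners bound to each other in the gas phase, and it reasoned that losing some of that binding at the saddle point should raise the barrier further. The forecaster inferred that a step not strongly downhill should have a transition state somewhat later than that of a reactive radical. The forming C7-C5 bond should then be a little shorter than the usual early value.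

Now the structures as drawn. C7 and C5 share no bond in the reactants, and the product has the new C7-C5 bond. C5-C4 becomes single in the product, where the unpaired electron stands on C4, beside the sulfonyl group. Both sides draw C6-C3 as a double bond and C6-C7 as a single bond. Only computed lengths can speak to those two.

The drawing shows an attack of a carbon radical on an alkene that bears an acceptor group.

How high is the barrier? Numbers mean gas-phase electronic energy, counted from the complex of the two partners. The energies and structures were obtained with OrbMol v2, a neural network potential. In the calculation this step has a barrier of 14.3 kcal/mol. The blind guess of 17.0 kcal/mol for the barrier ended up 2.7 kcal/mol too high. The barrier counts from a single conformer and arrangement of the partners, and a lower one is not ruled out.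

What do the bonds look like at the transition state? In the phenyl vinyl sulfone the computed structures give C5-C4 at 1.32 Å at the reactant end, C5-C4 measuring 1.36 Å at the saddle point and C5-C4 measuring 1.48 Å at the path's end. Within the substrate they give C6-C7 at 1.37 Å at the path's start, C6-C7 measuring 1.44 Å at the saddle and C6-C7 measuring 1.51 Å at the product end of the path. The neighbouring bond of the substrate shows C6-C3 at 1.41 Å at the reactant end, C6-C3 measuring 1.35 Å in the transition state and C6-C3 measuring 1.34 Å at the path's product end. The new bond comes to C7-C5 measuring 1.55 Å at the end of the path, against C7-C5 measuring 2.13 Å in the transition structure. The guess of 2.22 Å for C7-C5 was 0.09 Å too long. The potential aims to copy ωB97M-V/def2-TZVPD.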